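`C[Si](C)(C)O[C:2]([CH:4]=[CH2:5])=[CH2:1].[CH2:6]=[S:8]`

What has to be made and what has to be broken, from C1-C6 and C5-S8 to C6-S8? You read it off the reaction as drawn: `C[Si](C)(C)O[C:2]([CH:4]=[CH2:5])=[CH2:1].[CH2:6]=[S:8]>>C[Si](C)(C)O[C:2]1=[CH:4][CH2:5][S:8][CH2:6][CH2:1]1`. As drawn, from left to right, this step is a hetero-Diels-Alder reaction of a diene with a thiocarbonyl compound. On the left you have two molecules. `[CH2:5]=[CH:4][C:2](=[CH2:1])O[Si](C)(C)C` is the diene, a chain of four carbons, C1, C2, C4 and C5, with its double bonds at C1-C2 and C4-C5. `[CH2:6]=[S:8]` is the thiocarbonyl compound, thioformaldehyde, with its double bond at C6-S8. On the right you have one molecule, `C[Si](C)(C)O[C:2]1=[CH:4][CH2:5][S:8][CH2:6][CH2:1]1`, with a six-membered ring that holds one sulfur atom. Which bonds are new? There are two: C1-C6 joins one end of the diene to the carbon of its partner, and C5-S8 joins the other end to the sulfur. Which bonds are gone? No bond is drawn as breaking outright, but three double bonds are lost as double bonds. C1-C2 drops to a single bond, C4-C5 drops to a single bond, and C6-S8 drops to a single bond. C2-C4, drawn single in the diene, rises to a double bond. What sits at the reacting atoms? C1 and C5 are the two methylene ends of the diene, and C6 is a methylene carbon too. The one substituent stands on C2: a trimethylsilyloxy group, an oxygen carrying a silicon atom with three methyl groups. A reaction energy here is the product side's energy less the reactant side's, taken between the separate, relaxed molecules of the two sides; in this class two molecules become one; energies, geometries and harmonic frequencies alike come from B3LYP-D3(BJ)/def2-SVP, gas phase. This step's reaction energy is -46.4 kcal/mol in electronic energy and -41.1 kcal/mol with zero-point energy: a correction of +5.3 kcal/mol. The correction is a change in zero-point energy, the energy that every vibration keeps even at absolute zero: where two molecules join, part of their translation and rotation turns into new vibrations, which add to the product side's zero-point energy. For the 30,156 computed steps of whatever class in which two molecules become one, the largest with 28 non-hydrogen atoms, the median correction is +4.5 kcal/mol, four in five from +3.4 kcal/mol to +5.6 kcal/mol; where no class is known, the rule by the count of molecules serves: add 4.5 kcal/mol to the electronic reaction energy and keep a margin of 1.1 kcal/mol. That margin comes from the classes counted, most of them cycloadditions, and holds less often outside them. Narrowed to this class (160 counted steps) the median correction is +3.9 kcal/mol and four in five fall between +3.1 kcal/mol and +4.7 kcal/mol; the step told here stands over that range. To estimate the reaction energy with zero-point energy of a further step of this class, add 3.9 kcal/mol to its electronic reaction energy and allow a margin of 0.8 kcal/mol, that range's farthest reach from its median, which covers at least four in five of the counted steps; a margin here is on the correction alone, not on the reaction energy's own accuracy. Worked on this step, the rule by the count of molecules gives -41.9 kcal/mol; the calculation has -41.1 kcal/mol; the two lie 0.8 kcal/mol apart, inside the count's margin of 1.1 kcal/mol. The class's rule, worked likewise: -46.4 kcal/mol plus 3.9 kcal/mol gives -42.5 kcal/mol, and that lies 1.4 kcal/mol from the computed -41.1 kcal/mol, outside the class's margin of 0.8 kcal/mol; the nearer estimate is the one by the count of molecules.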